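Read the drawing first, and trust nothing else yet: `C/[N:7]=[C:6](\C)[O:9][c:3]1ccc(-c2ncco2)cc1>>C[N:7]([C:6](C)=[O:9])[c:3]1ccc(-c2ncco2)cc1`. On the left, C3 is a carbon of a benzene ring and is bonded to O9. The ring carries an oxazole ring on the carbon opposite C3. O9 is bonded to C6, and C6 carries a methyl group and a double bond to N7. N7 carries a methyl group of its own. On the right, N7 is bonded to C3 and C6 and keeps its methyl group, while O9 is bonded to C6 alone.

As drawn, from left to right, this step is a Chapman rearrangement.

C3-N7 forms and C3-O9 breaks; O9-C6 rises to a double bond and C6-N7 drops to a single bond.

From these structures one would expect N7 to attack C3 and to push O9 out. The forecaster reasoned that the barrier should be high because nucleophile and leaving group would be tied together and the ring would be partly disrupted. The forecaster argued that the ring could accept electron density first, so C3-N7 should change before C3-O9. The forecaster reasoned that the amide should be far more stable than the imidate, so the transition state should not sit late. It judged that a transition state with both bonds partly changed would be central. The forecaster expected the bond changes to overlap enough for a single stage with no hidden intermediate.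

A sceptic asks for the terms next: unless something else is named, an energy here is an electronic energy at B3LYP-D3(BJ)/def2-SVP in the gas phase, and a barrier is counted from the minimum at the reactant end of the path. For the bonds, the bond orders are of Wiberg's kind, in the IAO basis and the charges are IAO charges.

How far does N7 stand from C3 on the climb, and how much of C3-O9 remains? At 24% of the stretch of the path in which the bonds change the electronic energy at B3LYP-D3(BJ)/def2-SVP in the gas phase is 31.2 kcal/mol above the minimum at the reactant end of the path, with C3-N7 at 1.99 Å (bond order 0.23), C3-O9 at 1.50 Å (0.83).

Where does the transition state lie? The transition state lies at 43% of the stretch of the path in which the bonds change. How high is that saddle? The calculation finds a 38.7 kcal/mol barrier in electronic energy above the minimum at the reactant end of the path at B3LYP-D3(BJ)/def2-SVP in the gas phase. Beside it stands a 38.6 kcal/mol barrier in electronic energy above the minimum at the reactant end of the path at ωB97M-V/def2-TZVP//B3LYP-D3(BJ)/def2-SVP in the gas phase.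

The blind forecast of 40.0 kcal/mol for the barrier in electronic energy above the minimum at the reactant end of the path at B3LYP-D3(BJ)/def2-SVP in the gas phase was 1.3 kcal/mol too high, which counts as a hit. On its place in the path, the blind forecast that the transition state would be central holds: judged by how far the bond changes have come, the transition state is central.

Do C3-N7 and C3-O9 change together or one after the other? C3-N7 reaches half of its change at 42% of the stretch of the path in which the bonds change, and C3-O9 reaches half of its change at 49% of that stretch. The blind forecast that C3-N7 would change before C3-O9 along the path has the numbers leaning in its favour: they put C3-N7 ahead, though not by enough on every measure for a firm call.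

As for the form of the whole path, the forecast that the path would run in one stage holds: the path runs in one stage.

And beyond the saddle, what is left of C3-O9? At 77% of the stretch of the path in which the bonds change the electronic energy at B3LYP-D3(BJ)/def2-SVP in the gas phase is 12.4 kcal/mol above the minimum at the reactant end of the path, with C3-N7 at 1.52 Å (bond order 0.91), C3-O9 at 2.07 Å (0.11).

The point at 77% of that stretch is not the path's end: its energy stands 31.2 kcal/mol above the minimum at the product end of the path. The step has a reaction energy in electronic energy between the minima at the two ends of the path at B3LYP-D3(BJ)/def2-SVP in the gas phase that comes to -18.8 kcal/mol.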